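Look at what is drawn before asking for any number: `CC1(C)CC(=O)[N-:9][N+:5]1=[CH2:7].C/[CH:1]=[N:2]/C>>CC1(C)CC(=O)[N:9]2[N:5]1[CH2:7][C@@H:1](C)[N:2]2C`. On the left, the methylene end C7 hangs on N5, and N5 also carries a ring carbon with two methyl groups. N5 bears the formal positive charge. The other end, N9, bears the formal negative charge and stands next to a carbonyl carbon. In the imine, C1 carries a methyl group and a hydrogen, and N2 carries a methyl group. Which bonds have to change? The drawing settles that much: two bonds form, C7-C1 and N9-N2. C7-N5 drops to a single bond, and C1-N2 drops to a single bond. As drawn, from left to right, this step is a 1,3-dipolar cycloaddition of an azomethine imine to an imine. This way round is one of two ways in which these two partners could add; calculation alone does not settle which way such partners take in an experiment.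

What has to be known before a barrier for this step can be quoted? A structure for the saddle point, to begin with, and then a level for its energy. The saddle point, of exo shape, and the minima on both sides were optimised at B3LYP-D3(BJ)/def2-SVP in the gas phase. Each other level here is a single point on those structures. For the energies, the setting, unless another is named: electronic energy, B3LYP-D3(BJ)/def2-SVP, the gas phase, with a barrier measured from the separated molecules. Two questions stay open. How far does the barrier differ from level to level? And how far does the reaction energy?

Take the shifts ahead of the barriers. What does the dispersion term do? At B3LYP-D3(BJ)/def2-SVP, in electronic energy, the D3(BJ) dispersion term lowers the barrier, counted from the separated molecules, by 9.0 kcal/mol. Now a sceptic asks about the basis set: what happens on the step to B3LYP-D3(BJ)/6-31G(d)? From B3LYP-D3(BJ)/def2-SVP to B3LYP-D3(BJ)/6-31G(d)//B3LYP-D3(BJ)/def2-SVP the barrier, counted from the separated molecules, moves by 0.7 kcal/mol: the two values count as about the same; both barriers are in electronic energy in the gas phase. Which shift belongs to M06-2X/6-31G(d)? From B3LYP-D3(BJ)/def2-SVP to M06-2X/6-31G(d)//B3LYP-D3(BJ)/def2-SVP the barrier, counted from the separated molecules, rises by 3.0 kcal/mol; both barriers are in electronic energy in the gas phase. And which belongs to M06-2X/def2-TZVP? From B3LYP-D3(BJ)/def2-SVP to M06-2X/def2-TZVP//B3LYP-D3(BJ)/def2-SVP the barrier, counted from the separated molecules, rises by 8.6 kcal/mol; both barriers are in electronic energy in the gas phase.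

A shift alone leaves the reader without the values, and these come next, in that order of levels. With the saddle point and the minima on both sides kept as optimised at B3LYP-D3(BJ)/def2-SVP, the barrier in electronic energy above the separated molecules in the gas phase comes to 20.1 kcal/mol at B3LYP-D3(BJ)/def2-SVP, 29.1 kcal/mol at B3LYP/def2-SVP, 19.4 kcal/mol at B3LYP-D3(BJ)/6-31G(d), 23.1 kcal/mol at M06-2X/6-31G(d) and 28.7 kcal/mol at M06-2X/def2-TZVP.

What of the two ends of the step, taken apart from the saddle point? The calculation arrives at a reaction energy that comes to -9.5 kcal/mol between the separate, relaxed molecules of the two sides, in electronic energy at B3LYP-D3(BJ)/def2-SVP in the gas phase. Removing the dispersion term leaves a reaction energy that comes to -0.8 kcal/mol between the separate, relaxed molecules of the two sides, in electronic energy at B3LYP/def2-SVP//B3LYP-D3(BJ)/def2-SVP in the gas phase. The next entry is a reaction energy that comes to -6.9 kcal/mol between the separate, relaxed molecules of the two sides, in electronic energy at B3LYP-D3(BJ)/6-31G(d)//B3LYP-D3(BJ)/def2-SVP in the gas phase. Then stands a reaction energy that comes to -13.6 kcal/mol between the separate, relaxed molecules of the two sides, in electronic energy at M06-2X/6-31G(d)//B3LYP-D3(BJ)/def2-SVP in the gas phase. The last entry is a reaction energy that comes to -8.2 kcal/mol between the separate, relaxed molecules of the two sides, in electronic energy at M06-2X/def2-TZVP//B3LYP-D3(BJ)/def2-SVP in the gas phase.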